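In `Cl[C:1]1=[CH:4][CH:7]=[CH:5]C1` a chlorine sits on C1, one end of the diene that runs from C1 through C4 and C7 to C5, and C5, the other end, carries hydrogen. A methylene carbon joins C1 and C5 in the five-membered ring. The aldehyde partner is `C[CH:2]=[O:9]` in the methyl member and `[O:9]=[CH:2]C(F)(F)F` in the trifluoromethyl member. Each aldehyde brings C2, the carbonyl carbon, and O9, its oxygen. The one difference between the two reactions is the group on C2: methyl or trifluoromethyl. C5-C2 forms and C1-O9 forms, so the group stands directly on an atom that gains a bond and next to the carbonyl oxygen. C2-O9 drops to a single bond, C7-C4 rises to a double bond, C5-C7 drops to a single bond and C4-C1 drops to a single bond. In both members the reacting atoms form a ring of six atoms at the transition state, on the endo path.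

From these structures the forecaster reasoned that a carbonyl with a methyl group would be a poor partner for the diene. The forecaster argued that the trifluoromethyl group would pull electron density from C2 by induction and would lower the accepting orbital of the carbonyl. C2 should then be more electrophilic, and the reaction should accelerate strongly. The forecaster expected the trifluoromethyl member to have the lower barrier, and it guessed a definite size for the gap between the two.

The level is ωB97M-V/def2-TZVP//B3LYP-D3(BJ)/def2-SVP in the gas phase and the energies are given in electronic energy, unless something else is named; a barrier is counted from the separated molecules. The blind forecast that the trifluoromethyl member would have the lower barrier holds: the barrier in electronic energy above the separated molecules at ωB97M-V/def2-TZVP//B3LYP-D3(BJ)/def2-SVP in the gas phase for the trifluoromethyl member, 10.3 kcal/mol, is lower than that for the methyl member, 21.0 kcal/mol. On the size of the separation, the blind forecast of 5.0 kcal/mol for the gap by which the trifluoromethyl member would lie below the other, both barriers taken in electronic energy above the separated molecules at ωB97M-V/def2-TZVP//B3LYP-D3(BJ)/def2-SVP in the gas phase, came out 5.7 kcal/mol too small. The calculation finds that the barrier in electronic energy above the separated molecules at ωB97M-V/def2-TZVP//B3LYP-D3(BJ)/def2-SVP in the gas phase of the trifluoromethyl member lies 10.7 kcal/mol below that of the methyl member. For comparison, the barrier in electronic energy above the separated molecules at B3LYP-D3(BJ)/def2-SVP in the gas phase for the methyl member, 17.7 kcal/mol, is higher than that for the trifluoromethyl member, 6.1 kcal/mol.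

Each transition state can now be taken apart bond by bond. By bond order is meant the Wiberg bond order in the IAO basis, by charge the IAO charge, at B3LYP-D3(BJ)/def2-SVP. The question starts at C5-C2, the new bond on the atom that carries the group. The two members are about the same in the C5-C2 distance, the charge on C5, the charge on C1 and the charge on O9, all at the transition state. The next bond to ask about is C1-O9, the new bond at the chlorine-bearing end of the diene. C1-O9 at the transition state of the methyl member, 2.08 Å, is shorter than that bond at the transition state of the trifluoromethyl member, 2.21 Å. On the carbonyl carbon itself, the charge on C2 at the transition state of the methyl member, 0.16 e, is more positive than that at the transition state of the trifluoromethyl member, 0.11 e. Each member also has its two new bonds to compare. C5-C2 is further along than C1-O9 at the transition state of the methyl member, and at the transition state of the trifluoromethyl member, C5-C2 is further along than C1-O9. For the place of the saddle point on the path, the transition state is central in both members. At the product end of the step, the reaction energy in electronic energy between the separate, relaxed molecules of the two sides at ωB97M-V/def2-TZVP//B3LYP-D3(BJ)/def2-SVP in the gas phase for the trifluoromethyl member, -20.1 kcal/mol, is lower than that for the methyl member, -12.3 kcal/mol.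

And the distance C1-O9 at the transition state: does it go along with the barrier here?

In this pair the lower barrier in electronic energy above the separated molecules at ωB97M-V/def2-TZVP//B3LYP-D3(BJ)/def2-SVP in the gas phase goes with the longer C1-O9 distance at the transition state.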